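`CC/[CH:4]=[CH:9]/C(=[OH+])[C:6](C)=[CH2:3]`

Which bonds have to be made and broken among C3, C4, C6 and C9? Here is the step as drawn: `CC/[CH:4]=[CH:9]/C(=[OH+])[C:6](C)=[CH2:3]>>CC[C@H:4]1[CH2:3][C+:6](C)C(O)=[CH:9]1`. The step drawn here, read from left to right, is a Nazarov cyclisation.

Start on the left. What is this molecule? It is a cation, a protonated ketone: the central carbon carries an oxygen with one hydrogen and the formal positive charge, and it has a carbon on each side. Take the two arms in turn. On one side stands C6, which bears a methyl group and is double-bonded to C3, a terminal methylene carbon. On the other side stands C9, a carbon with one hydrogen, double-bonded to C4, and C4 carries one hydrogen and an ethyl group. The C9-C4 double bond is drawn trans. The two ends of the chain are C3 and C4, so there is the bond to make: C3-C4 forms. What happens to the two double bonds? C3-C6 drops to a single bond, and C9-C4 drops to a single bond. Does any bond break outright? None does: every atom stays joined to its old neighbours. What do you find on the right? A new ring of five carbons, closed by C3-C4 and made up of C3, C4, C9, the central carbon and C6. C3 is now a methylene group in the ring, and C4 bears its hydrogen, its ethyl group and a defined configuration. The formal positive charge now stands on C6, beside its methyl group, while the central carbon bears a neutral hydroxyl group and a double bond joins it to C9.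

Counted from the reactant at its lowest located minimum; in this class one molecule passes through the saddle point; all at B3LYP-D3(BJ)/def2-SVP in the gas phase, the geometries and harmonic frequencies too. Zero-point energy is what a molecule's vibrations keep at absolute zero; a barrier takes in its change from starting point to saddle point. In electronic energy 17.4 kcal/mol, with zero-point energy 16.5 kcal/mol: this reaction's correction comes to -0.9 kcal/mol. In the 133 reactions counted for this class the median correction is -0.8 kcal/mol, four in five from -1.0 kcal/mol to -0.5 kcal/mol. What to try on a further reaction of the class: take off 0.8 kcal/mol, allow a margin of 0.3 kcal/mol; at least four cases in five stayed inside that. For this reaction the median correction gives 16.6 kcal/mol, the computed barrier 16.5 kcal/mol: a gap of 0.1 kcal/mol, inside the margin.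

How often such an estimate holds was counted on some computed cases of the class; for further cases it may hold less often.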